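`O[CH:1]=[O:5].C/[CH:4]=[CH:6]\N`

Which bonds have to be made, and which double bonds give way, between C1, O5, C4 and C6 in `O[CH:1]=[O:5].C/[CH:4]=[CH:6]\N>>C[CH:4]1[O:5][CH:1](O)[CH:6]1N`? In this step a carbon-carbon bond forms, a carbon-oxygen bond forms, a carbon-carbon double bond becomes a single bond and a carbon-oxygen double bond becomes a single bond; the steps of its class, steps that start from two molecules, taken from a public data set and computed anew, all share this pattern of bonds between the same elements. Of a structure only the changing bonds, and which of them have an atom in common, decide on membership; 10 non-hydrogen atoms is the largest member's size.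

What are the two molecules? One is formic acid, `[O:5]=[CH:1]O`: C1 carries one hydrogen, a hydroxyl group and the double bond to O5. The other is `C/[CH:4]=[CH:6]\N`, an alkene with a methyl group on C4 and an amino group on C6. Each of these two carbons also carries one hydrogen, and as drawn the methyl and amino groups stand on the same side of the C6-C4 double bond.

Which atoms join? The new bond C6-C1 links the amino-bearing alkene carbon to the acid carbon. The new bond C4-O5 links the methyl-bearing alkene carbon to the carbonyl oxygen. C6-C4 drops to a single bond, and C1-O5 drops to a single bond.

What shape do the reacting atoms take at the saddle point? In the calculation, C1, O5, C4 and C6 form a ring of four atoms there.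

What is new in the product? `C[CH:4]1[O:5][CH:1](O)[CH:6]1N` is an oxetane, a four-membered ring of three carbons and one oxygen, in which O5 bridges C1 and C4, and C6 links C1 and C4 on the other side.

Gas phase, electronic energies, barriers from the separated molecules; the geometries come from B3LYP-D3(BJ)/def2-SVP. This step's barrier is 58.5 kcal/mol at M06-2X/def2-TZVP and 57.0 kcal/mol at ωB97M-V/def2-TZVP: it moves by -1.5 kcal/mol. Among the 193 steps of its class computed alike the median move is -1.5 kcal/mol; between -2.3 kcal/mol and -0.9 kcal/mol lie eight of ten: this step lies inside that span. For a next step computed alike expect the barrier at ωB97M-V/def2-TZVP within 0.8 kcal/mol of its barrier at M06-2X/def2-TZVP plus the class's median: it held in eight of ten or more of these steps. Taken as it is, this step's barrier at M06-2X/def2-TZVP misses the one at ωB97M-V/def2-TZVP by 1.5 kcal/mol; adding the median gives 57.0 kcal/mol and leaves 0.0 kcal/mol: within the allowance. This step is itself among the 193 steps counted.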